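The three nitrogen atoms of `C/[N:9]=[N+:4](\C)[N-:2]C1CC1` form an open chain. N9 carries a methyl group and is drawn with a double bond to N4. N4, the middle atom, carries a second methyl group and the formal positive charge. N2 carries a cyclopropyl ring and the formal negative charge. In `C[CH:8]=[CH2:3]`, C8 carries a methyl group and C3 is the methylene end of the double bond. The step as drawn is `C/[N:9]=[N+:4](\C)[N-:2]C1CC1.C[CH:8]=[CH2:3]>>C[N:9]1[N:4](C)[N:2](C2CC2)[CH2:3][C@H:8]1C`. The step drawn here, read from left to right, is a 1,3-dipolar cycloaddition of an azimine to an alkene. Two bonds form, N9-C8 and N2-C3, and they close a ring of five atoms: N9, N4, N2, C3 and C8. The ends of the chain, N9 and N2, are the atoms that take up the two carbons of the alkene, and N4 gains no new bond. As drawn, N9-N4 drops to a single bond and C8-C3 drops to a single bond. The methyl group of C8 ends up on a ring carbon next to N9, and the methylene carbon C3 ends up next to N2, which keeps its cyclopropyl ring. N4 stays between N9 and N2 in the ring and keeps its methyl group. The cyclopropyl ring, with three carbon atoms, is drawn intact on both sides of the arrow. The formal charges of the chain are gone in the drawn product, where each nitrogen carries three single bonds. The calculation follows the endo arrangement, with the methyl group of the alkene as reference group.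

The path has a single stage. By bond order is meant the Wiberg bond order in the IAO basis. What follows is electronic energy at B3LYP-D3(BJ)/def2-SVP in the gas phase, with each barrier counted from the complex of the two partners, wherever nothing else is named. The atoms to look at along the path are N9 with C8 and N2 with C3: at 23% of the stretch of the path in which the bonds change, the electronic energy at B3LYP-D3(BJ)/def2-SVP in the gas phase is 8.4 kcal/mol above the complex of the two partners, with N9-C8 at 2.53 Å (bond order 0.11), N2-C3 at 2.44 Å (0.12). Where does the transition state lie? The transition state is reached at 54% of the stretch of the path in which the bonds change. How far have the forming bonds come there? The two forming bonds have made 40% of their change in bond order at the transition state, on average: by that measure (under 40% early, over 60% late) it is central; where it lies on the way, in per cent of the stretch, is another measure. How high does it stand? The calculation gives a barrier of 14.2 kcal/mol above the complex of the two partners, in electronic energy at B3LYP-D3(BJ)/def2-SVP in the gas phase. Beside it stands a barrier of 18.3 kcal/mol above the complex of the two partners, in electronic energy at ωB97M-V/def2-TZVP//B3LYP-D3(BJ)/def2-SVP in the gas phase. N9 and C8, and N2 and C3, remain the atoms to look at: at 97% of the stretch of the path in which the bonds change, the electronic energy at B3LYP-D3(BJ)/def2-SVP in the gas phase is 16.8 kcal/mol below the complex of the two partners, with N9-C8 at 1.62 Å (bond order 0.90), N2-C3 at 1.57 Å (0.93). At 97% of that stretch the path is not yet at its end: the energy there lies 10.7 kcal/mol above the minimum at the product end of the path. The step has a reaction energy that comes to -27.5 kcal/mol between the minima at the two ends of the path, in electronic energy at B3LYP-D3(BJ)/def2-SVP in the gas phase.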